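`c1ccc([N+:4](=[CH2:2])[O-:6])cc1.CS(=O)(=O)[C:7]#[N:5]`

Two bonds have to be made, C2-N5 and O6-C7, and the drawing shows none that has to be broken outright. The reaction as drawn is `c1ccc([N+:4](=[CH2:2])[O-:6])cc1.CS(=O)(=O)[C:7]#[N:5]>>CS(=O)(=O)[C:7]1=[N:5][CH2:2][N:4](c2ccccc2)[O:6]1`. As drawn, from left to right, this step is a 1,3-dipolar cycloaddition of a nitrone to a nitrile.

On the left, the nitrone has C2 as a methylene end, doubly bonded to N4. N4 carries a positive formal charge, the phenyl ring and O6, and O6 carries the negative formal charge. The nitrile has C7 triply bonded to N5, and C7 bears the methylsulfonyl group.

On the right, both formal charges are gone. C2 stands between N4 and N5, O6 stands between N4 and C7, and the phenyl ring stays on N4. C2-N4 drops to a single bond, and N5-C7 is drawn triple on the left and double on the right. The new ring holds five atoms: C2, N4, O6, C7 and N5.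

The methylene end C2 meets N5, the nitrogen end of the nitrile, and O6 meets C7, the carbon that bears the methylsulfonyl group. Two matters stay open on the way from the left side to the right: where the transition state lies and how high it stands. Energies are given in electronic energy at B3LYP-D3(BJ)/def2-SVP in the gas phase, unless something else is named, and a barrier is counted from the complex of the two partners. Here by bond order is meant the Wiberg bond order in the IAO basis.

The atom pairs to look at are C2 with N5 and O6 with C7. 4% into the stretch of the path in which the bonds change, the electronic energy at B3LYP-D3(BJ)/def2-SVP in the gas phase stands at 2.6 kcal/mol above the complex of the two partners; C2-N5 is 2.61 Å long (bond order 0.07), O6-C7 is 2.30 Å long (0.12).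

Where does the transition state lie? The transition state lies at 52% of the stretch of the path in which the bonds change.

How high is the climb to it? The calculation gives a barrier in electronic energy above the complex of the two partners at B3LYP-D3(BJ)/def2-SVP in the gas phase that comes to 10.5 kcal/mol. Right beside it stands a barrier in electronic energy above the complex of the two partners at ωB97M-V/def2-TZVP//B3LYP-D3(BJ)/def2-SVP in the gas phase that comes to 12.1 kcal/mol.

How far have the two forming bonds come there, counted in bond order? The two forming bonds have made 39% of their change in bond order at the transition state, on average: by that measure (under 40% early, over 60% late) it is early; where it lies on the way, in per cent of the stretch, is another measure. The path runs in one stage.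

Which lengths and bond orders do C2-N5 and O6-C7 have at the transition state? 52% into the stretch of the path in which the bonds change, the electronic energy at B3LYP-D3(BJ)/def2-SVP in the gas phase stands at 10.5 kcal/mol above the complex of the two partners; C2-N5 is 2.12 Å long (bond order 0.36), O6-C7 is 1.80 Å long (0.47).

At 52% of that stretch the path is not yet at its end: the energy there lies 31.3 kcal/mol above the minimum at the product end of the path. Computed over the whole path, the step has a -20.8 kcal/mol reaction energy in electronic energy between the minima at the two ends of the path at B3LYP-D3(BJ)/def2-SVP in the gas phase.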